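`[CH2:9]=[N+:5]=[N-:7].COC[C:8](C(=O)OC)=[CH2:2]`

Let us start with the bonds. Two new bonds have to be made: C9-C2 forms between the methylene carbon of `[CH2:9]=[N+:5]=[N-:7]` and the unsubstituted methylene end of the alkene `[CH2:2]=[C:8](COC)C(=O)OC`, and N7-C8 forms between the terminal nitrogen and the alkene carbon that carries both the ester group and the methoxymethyl group. No bond of the drawn structures is cut outright. Within the alkene, C2-C8 drops to a single bond. Within the three-atom partner, C9-N5 drops to a single bond. Written with labels, the whole change is `[CH2:9]=[N+:5]=[N-:7].COC[C:8](C(=O)OC)=[CH2:2]>>COC[C@:8]1(C(=O)OC)[N:7]=[N:5][CH2:9][CH2:2]1`, and the product `COC[C@@:8]1(C(=O)OC)[CH2:2][CH2:9][N:5]=[N:7]1` holds a five-membered ring with C8 as a carbon bearing four different neighbours.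

At the saddle point the reacting atoms C9, N5, N7, C8 and C2 form a ring of five atoms, and the ester carbonyl group is s-cis to the reacting C2-C8 double bond. We found this structure, and the minima on either side of it, at B3LYP-D3(BJ)/def2-SVP in the gas phase. All other levels that we bring in are single points on those structures.

Now the questions we want on the board. How high is the barrier for this step at the level of the optimisation? What does each of the other three levels give for it? And by how much does each differ from the starting value?

Here we fix our convention: unless something else is named, an energy here is an electronic energy at B3LYP-D3(BJ)/def2-SVP in the gas phase, and a barrier is counted from the separated molecules.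

For the barriers, we take the levels one functional at a time and, within each, one basis set at a time. In our calculation, with the saddle point and the minima on both sides kept as optimised at B3LYP-D3(BJ)/def2-SVP, the barrier in electronic energy above the separated molecules in the gas phase comes to 5.1 kcal/mol at B3LYP-D3(BJ)/def2-SVP, 3.8 kcal/mol at B3LYP-D3(BJ)/6-31G(d), 8.8 kcal/mol at ωB97X-D/6-311+G(d,p) and 11.0 kcal/mol at ωB97X-D/def2-TZVP.

The reaction energies get a paragraph to themselves, in the same order. At the level of the optimisation we obtain a reaction energy of -32.8 kcal/mol in electronic energy between the separate, relaxed molecules of the two sides at B3LYP-D3(BJ)/def2-SVP in the gas phase. With the second basis set the calculation yields a reaction energy of -36.6 kcal/mol in electronic energy between the separate, relaxed molecules of the two sides at B3LYP-D3(BJ)/6-31G(d)//B3LYP-D3(BJ)/def2-SVP in the gas phase. Turning to the other functional, we have a reaction energy of -38.0 kcal/mol in electronic energy between the separate, relaxed molecules of the two sides at ωB97X-D/6-311+G(d,p)//B3LYP-D3(BJ)/def2-SVP in the gas phase. The fourth entry is a reaction energy of -35.1 kcal/mol in electronic energy between the separate, relaxed molecules of the two sides at ωB97X-D/def2-TZVP//B3LYP-D3(BJ)/def2-SVP in the gas phase.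

Now the shifts of the barrier, again level by level. Set against B3LYP-D3(BJ)/def2-SVP, B3LYP-D3(BJ)/6-31G(d)//B3LYP-D3(BJ)/def2-SVP lowers the barrier, counted from the separated molecules, by 1.3 kcal/mol, both in electronic energy in the gas phase. Set against B3LYP-D3(BJ)/def2-SVP, ωB97X-D/6-311+G(d,p)//B3LYP-D3(BJ)/def2-SVP raises the barrier, counted from the separated molecules, by 3.7 kcal/mol, both in electronic energy in the gas phase. Set against B3LYP-D3(BJ)/def2-SVP, ωB97X-D/def2-TZVP//B3LYP-D3(BJ)/def2-SVP raises the barrier, counted from the separated molecules, by 5.9 kcal/mol, both in electronic energy in the gas phase.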